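The bonds to make and break in `C[SiH:3](C)[C@@H:4]1[CH:9]=[CH:8][CH:6]=[C:5]1Br>>C[SiH:3](C)[C@H:9]1[CH:4]=[C:5](Br)[CH:6]=[CH:8]1` are the two at silicon: Si3-C9 forms and Si3-C4 breaks. As drawn, from left to right, this step is a [1,5]-sigmatropic shift of a silyl group around a cyclopentadiene ring. What do you have in the reactant? Read the ring round from C4 and you meet C9, C8, C6 and C5, then C4 again: five carbon atoms. Two of the ring bonds are double, C9-C8 and C6-C5, and the other three are single. C4 is the one ring carbon with no double bond, and it carries a hydrogen and the silyl group. What sits on that group? Si3 holds two methyl groups and a hydrogen, and these stay in place through the step. Silicon has four bonds on each side of the arrow: two to methyl carbons, one to hydrogen and one to a ring carbon. Now look at the ring neighbours of C4. There are two of them: C5, which bears bromine, and C9, which bears a hydrogen. Which of them receives silicon? C9 does. C8 and C6 each carry a hydrogen and complete the ring. What happens to the ring bonds? Four of them change. C9-C8 drops to a single bond and C6-C5 drops to a single bond, while C4-C5 rises to a double bond and C8-C6 rises to a double bond. The product's ring has the new double bonds C4-C5 and C8-C6; C9 now bears the silyl group and a hydrogen, C4 bears a hydrogen alone, and C5 keeps its bromine. Both barriers are electronic energies in the gas phase, counted from the reactant at its lowest located minimum, on geometries from B3LYP-D3(BJ)/def2-SVP. 15.4 kcal/mol at B3LYP-D3(BJ)/def2-SVP, 13.6 kcal/mol at ωB97M-V/def2-TZVP: this step's barrier moves by -1.8 kcal/mol between the two. For that change the class's median is -1.7 kcal/mol over 212 steps computed alike; eight of ten lie between -2.6 kcal/mol and -1.3 kcal/mol; this step lies inside that span. In eight of ten or more of these steps the class's median, added to the barrier at B3LYP-D3(BJ)/def2-SVP, gave the barrier at ωB97M-V/def2-TZVP to within 0.9 kcal/mol: on a next step of the class computed alike allow for that much. This step's own sum, 13.7 kcal/mol, misses its barrier at ωB97M-V/def2-TZVP by 0.1 kcal/mol: within the allowance.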